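What could the forecaster see, and what not? It had the drawn structures, the list of changing bonds, the level and the medium; it had no number from the calculation. The whole reaction is `Br[C:1]#[N+:7][O-:4].O=C1C=CC(=O)N1C[CH:2]=[CH2:3]>>O=C1C=CC(=O)N1C[C@H:2]1[C:1](Br)=[N:7][O:4][CH2:3]1`. As for names, partner A is `[O-:4][N+:7]#[C:1]Br`, which bears C1, O4 and N7, and partner B is `[CH2:3]=[CH:2]CN1C(=O)C=CC1=O`, which bears C2 and C3. The drawing already tells what has to happen. C1-C2 forms and O4-C3 forms, and with N7 between C1 and O4 a ring of five atoms closes. The imide ring of partner B is separated from C2 by one methylene group and keeps all its bonds.

From the structures one would expect both new bonds to be made in a single step. The forecaster reasoned that the bromine on C1 makes this carbon the more reactive end of its molecule, and it reasoned that the carbon-carbon contact should therefore be the shorter of the two at the top of the path. The forecaster thought that the bromine would keep the electronic part of the barrier small. It reasoned that joining two molecules into one should add a cost in lost freedom of motion to the free energy, and that this cost would make up a good part of the barrier. The forecaster argued that two new sigma bonds would be bought with a pi bond and a weak bond of partner A, so it expected much energy to be released. On those grounds it expected an early transition state, with both forming bonds still long.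

Which of these items can be tested, and with what? Geometry comes before energy, and the carbon-carbon contact is the one to start with. The optimised saddle point has C1-C2 at 2.26 Å at the transition state. The forecast of 2.20 Å for C1-C2 is 0.06 Å shorter than the calculated value and counts as a hit. What about the contact to oxygen? There the same structure shows O4-C3 at 2.34 Å. For this second distance, the forecast of 2.42 Å for O4-C3 is 0.08 Å longer than the calculated value and counts as a hit.

Distances alone do not tell how much bonding is present, and a sceptic wants a definition before any such figure: charges are IAO charges and bond orders are Wiberg bond orders in the IAO basis, at B3LYP-D3(BJ)/def2-SVP. By that measure, C1-C2 has covered 27% of the way to its product bond order at the transition state, and O4-C3 has covered 23% of the way to its product bond order. In the mean, the two forming bonds have made 25% of their change in bond order on average. On the position of the saddle point, the blind forecast that the transition state would be early holds: the saddle point is early.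

How high is the barrier, and counted from where? A convention has to be fixed before that question has an answer: what follows is free energy (harmonic, 1 atm) at PBE0-D3(BJ)/def2-TZVP on geometries from B3LYP-D3(BJ)/def2-SVP in the gas phase wherever nothing else is named, with each barrier counted from the separated molecules. What does the product side look like under it? The calculation gives a -37.7 kcal/mol reaction energy in free energy (harmonic, 1 atm) between the separate, relaxed molecules of the two sides at PBE0-D3(BJ)/def2-TZVP//B3LYP-D3(BJ)/def2-SVP in the gas phase. For the climb itself the computed result is a 20.7 kcal/mol barrier in free energy (harmonic, 1 atm) above the separated molecules at PBE0-D3(BJ)/def2-TZVP//B3LYP-D3(BJ)/def2-SVP in the gas phase. The blind forecast of 22.0 kcal/mol for the barrier in free energy (harmonic, 1 atm) above the separated molecules at PBE0-D3(BJ)/def2-TZVP//B3LYP-D3(BJ)/def2-SVP in the gas phase lies 1.3 kcal/mol over the calculated value and counts as a hit.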